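Question: along the path of `C[CH2:6][OH:3].Fc1cc(F)cc([C:9](C(F)F)=[O:5])c1>>C[CH:6]=[O:3].Fc1cc(F)cc([C@H:9](C(F)F)[OH:5])c1`, which bonds change, in what sequence, and how high is the climb?

In the alcohol, C6 carries a methyl group, a further hydrogen, H6 and O3, and O3 carries H3. In the ketone, C9 carries a difluoromethyl group and a difluorinated aryl ring and is double-bonded to O5. As drawn, H6 has to pass from C6 to C9 and H3 from O3 to O5: H6-C9 and H3-O5 form, while H6-C6 and O3-H3 break. In the drawn products, C6-O3 rises to a double bond and C9-O5 drops to a single bond. As drawn, from left to right, this step is an uncatalysed transfer of two hydrogens from an alcohol to a carbonyl group.

The forecaster reasoned that the difluoromethyl group and the difluorinated ring would pull electron density off C9. It expected this to make C9 a good hydride acceptor and to lower the barrier. It also reasoned that the hydride would have to leave a poorly activated carbon at C6, and that this would work against the lowering. The forecaster expected both hydrogen motions to pass through a single transition state, so the path should run in one stage. It reasoned that the proton would cross a short bridge between two oxygens with little geometric preparation, so H3-O5 should change before H6-C9. It thought that the hydride motion would need rehybridisation at both carbons and would lag. Finally, the forecaster judged that the step would be roughly thermoneutral to somewhat downhill, so the transition state should be central.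

For the calculation, unless the sentence names something else, read every energy as electronic energy at B3LYP-D3(BJ)/def2-SVP in the gas phase and every barrier as measured from the complex of the two partners. Bond orders are Wiberg bond orders in the IAO basis.

The atoms to watch are H6 and H3: once 3% of the stretch of the path in which the bonds change lies behind, the electronic energy at B3LYP-D3(BJ)/def2-SVP in the gas phase has come to 11.2 kcal/mol above the complex of the two partners; H6-C9 measures 1.93 Å (bond order 0.05), H3-O5 measures 1.67 Å (0.10), H6-C6 measures 1.11 Å (0.88), O3-H3 measures 0.98 Å (0.78).

How many stages does the path have? The blind forecast that the path would run in one stage holds: along the path the bonds change in one stage.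

In what sequence do H3-O5 and H6-C9 change? The forecast that H3-O5 would change before H6-C9 along the path stays open: the calculation does not settle it. H3-O5 reaches half of its change at 50% of the stretch of the path in which the bonds change; H6-C9 reaches half of its change at 50% of that stretch.

Where does the transition state lie? The transition state comes at 50% of that stretch. The blind forecast that the transition state would be central holds: early or late is judged here by the bond orders: on average the four forming and breaking bonds have come 50% of their way at the transition state (early under 40%, late over 60%), which makes it central; the place on the way, in per cent of the stretch, is a second measure.

What do the four bonds look like there? Once 50% of the stretch of the path in which the bonds change lies behind, the electronic energy at B3LYP-D3(BJ)/def2-SVP in the gas phase has come to 28.5 kcal/mol above the complex of the two partners; H6-C9 measures 1.33 Å (bond order 0.47), H3-O5 measures 1.22 Å (0.41), H6-C6 measures 1.35 Å (0.44), O3-H3 measures 1.16 Å (0.47).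

How high is the barrier? The calculation gives a barrier of 32.6 kcal/mol at ωB97M-V/def2-TZVP//B3LYP-D3(BJ)/def2-SVP in the gas phase, in electronic energy, above the complex of the two partners. Beside it stands a barrier of 28.5 kcal/mol at B3LYP-D3(BJ)/def2-SVP in the gas phase, in electronic energy, above the complex of the two partners. The blind forecast of 35.0 kcal/mol for the barrier in electronic energy above the complex of the two partners at B3LYP-D3(BJ)/def2-SVP in the gas phase came out 6.5 kcal/mol too high.

Beyond the transition state, attention goes to C9 and O5: once 94% of the stretch of the path in which the bonds change lies behind, the electronic energy at B3LYP-D3(BJ)/def2-SVP in the gas phase has come to 12.2 kcal/mol above the complex of the two partners; H6-C9 measures 1.11 Å (bond order 0.84), H3-O5 measures 0.98 Å (0.75), H6-C6 measures 1.77 Å (0.07), O3-H3 measures 1.63 Å (0.11).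

The path goes on beyond the point at 94% of that stretch: the energy there is still 15.3 kcal/mol above the minimum at the product end of the path. The step has a reaction energy of -3.1 kcal/mol at B3LYP-D3(BJ)/def2-SVP in the gas phase, in electronic energy, between the minima at the two ends of the path.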